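`COc1cccc([C:1](=[O:7])[CH:4]=[C:2]=[O:5])c1.C[C:3]#[CH:10]>>COc1cccc(-[c:1]2[o:7][c:3](C)[cH:10][c:2](=[O:5])[cH:4]2)c1`

`COc1cccc([C:1](=[O:7])[CH:4]=[C:2]=[O:5])c1.CO[C:3]#[CH:10]>>COc1cccc(-[c:1]2[o:7][c:3](OC)[cH:10][c:2](=[O:5])[cH:4]2)c1`

The two reactions drawn here belong to one class: read from left to right, each is a [4+2] cycloaddition of an alpha-oxoketene with an alkyne to a 4H-pyran-4-one.

One change separates the two drawings: the group on C3 of the alkyne, a methyl group in the methyl member and a methoxy group in the methoxy member, this one joined to C3 through its oxygen. The rest is drawn alike. The alpha-oxoketene is one and the same molecule in both: a ketone carbon C1 with its oxygen O7, bonded to an aryl ring and to C4. C4 carries one hydrogen and is double-bonded to C2, and C2 is double-bonded to O5. The aryl ring has a methoxy group of its own, meta to the ring carbon bonded to C1, in both members. In the alkyne, C3 is triple-bonded to C10, and C10 carries one hydrogen.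

Two bonds form: O7-C3 and C2-C10. No bond breaks as drawn. O7-C1 drops to a single bond, C4-C2 drops to a single bond, and C1-C4 rises to a double bond. C3-C10 is triple in the alkyne and double in the product. The changed group stands directly on an atom that gains a bond: C3, which takes O7.

Each product holds a six-membered ring. Going round it: O7, C3, C10, C2, C4, C1. C2 keeps O5 as a ring ketone, C1 keeps the aryl ring, C3 keeps the methyl or methoxy group, and C10 and C4 each keep one hydrogen.

A barrier means, for both members, the height above the separated molecules; two barriers that lie 1.0 kcal/mol or less apart count as too close to call; every barrier below is computed at B3LYP-D3(BJ)/def2-SVP in the gas phase; each structure is optimised at B3LYP-D3(BJ)/def2-SVP, and the harmonic frequencies are computed on it at the same level; a free energy here means 298.15 K and an ideal gas at 1 atm for every molecule; two freely moving molecules have become one body at the saddle point, which trades translation and rotation for vibration, and the free energy counts this trade where the electronic energy does not.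

The methyl member comes to a barrier of 12.6 kcal/mol in electronic energy, the methoxy member to one of 3.4 kcal/mol; the methoxy member's is the lower by 9.2 kcal/mol.

In free energy the calculation gives 25.1 kcal/mol for the methyl member and 16.6 kcal/mol for the methoxy member: the two lie 8.5 kcal/mol apart, and the methoxy member has the lower barrier.

With the change of the kind of energy the methyl member's barrier moves by +12.5 kcal/mol and the methoxy member's by +13.2 kcal/mol; with its sign, as the methoxy member's barrier less the methyl member's, the gap reads -9.2 kcal/mol and then -8.5 kcal/mol: a move of 0.7 kcal/mol.

Over 299 counted pairs, made of 216 reactions of this class, a gap moves by 0.5 kcal/mol in the median where a barrier moves by 12.7 kcal/mol (sizes alone), and by 0.8 kcal/mol or less in eight pairs of ten; 196 of the pairs have a gap that is called in electronic energy: in free energy the order is kept in 170 of these, turned round in none and too close to call in 26; the count takes in this pair too.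

Should a further pair of this class come up, what the gap is in electronic energy serves as the estimate in free energy, and eight of ten stay within 0.8 kcal/mol of that; against a gap's 0.5 kcal/mol, a barrier's own median move is 12.7 kcal/mol: twice as much or more; none of these numbers says how accurate the harmonic treatment is.

For this pair the gap's move is 0.7 kcal/mol: within the 0.8 kcal/mol that covers eight cases of ten; the methoxy member has the lower barrier in electronic energy and in free energy alike: the order holds.

How often such an estimate holds was counted on some computed cases of the class; for further cases it may hold less often.

Outside that comparison, on the same geometries, the more reliable ωB97M-V/def2-TZVP gives electronic barriers of 20.4 kcal/mol for the methyl member and 10.3 kcal/mol for the methoxy member.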